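Two reactions to keep straight: `COC(=O)[C:1]1=[C:5](C(F)(F)F)[N:8](C)[C:2](=[O:7])[C:3]1=O>>COC(=O)[C:1](/[C:5](C(F)(F)F)=[N:8]/C)=[C:3]=O.[C-:2]#[O+:7]` and `COC(=O)[C:1]1=[C:5](c2ccco2)[N:8](C)[C:2](=[O:7])[C:3]1=[O:10]>>COC(=O)[C:1](/[C:5](c1ccco1)=[N:8]/C)=[C:3]=[O:10].[C-:2]#[O+:7]`.

One class holds both reactions shown: taken from left to right as drawn, either one is a loss of carbon monoxide from a pyrrole-2,3-dione to an imidoylketene.

Same in the trifluoromethyl member and the 2-furyl member: the left-hand side is one molecule, a five-membered ring with one nitrogen and two neighbouring carbonyl groups, and the right-hand side is two molecules, an open-chain imidoylketene and carbon monoxide. Round the ring the atoms run C1, C5, N8, C2, C3 and back to C1. C1 carries the methyl ester, N8 carries a methyl group, and C2 carries O7.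

Two ring bonds are gone on the right-hand side: N8-C2 breaks and C2-C3 breaks. C2 and O7 stand there as carbon monoxide, with C2-O7 drawn as a triple bond. In the open chain, N8-C5 rises to a double bond, which gives the imine. C3-C1 rises to a double bond, which gives the ketene unit. C1-C5 drops to a single bond. No bond forms between atoms that are unbonded on the left-hand side.

The one group changed from member to member is the group on C5: trifluoromethyl in one, 2-furyl in the other. On the left-hand side it stands on C5, a ring atom bonded to N8 and C1. On the right-hand side it stands on the same atom, now the imine carbon. Either way it sits directly on an atom whose bonds change, next to N8 and C1, and further off from C2 and C3.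

Neither the kind of energy nor the level changes: each number is an electronic reaction energy at B3LYP-D3(BJ)/def2-SVP; in the solvent model no structure is relaxed again: reactants and products stand as optimised in the gas phase; lower means further towards the negative; at 1.0 kcal/mol or less apart, two reaction energies are too close to call; a reaction energy is, for both members, the difference between the separate, relaxed molecules of the two sides, left-hand side subtracted from right-hand side.

Taken in the gas phase, the reaction energy is 35.2 kcal/mol in the trifluoromethyl member's case and 43.2 kcal/mol in the 2-furyl member's: a difference of 8.0 kcal/mol, and the trifluoromethyl member lies lower.

For the reaction energy in a conductor-like polarizable continuum model of acetonitrile the calculation returns 38.9 kcal/mol for the trifluoromethyl member and 47.1 kcal/mol for the 2-furyl member: the trifluoromethyl member is lower in reaction energy by 8.2 kcal/mol.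

The difference, the 2-furyl member's reaction energy less the trifluoromethyl member's, is what a formal exchange would cost or give: the 2-furyl member's reaction forwards together with the trifluoromethyl member's backwards.

The step from the gas phase to the conductor-like model of acetonitrile changes the reaction energy of the trifluoromethyl member by +3.7 kcal/mol and that of the 2-furyl member by +3.9 kcal/mol; the difference was +8.0 kcal/mol and becomes +8.2 kcal/mol: a change of 0.2 kcal/mol.

Within the class (202 counted pairs from 139 reactions), 0.7 kcal/mol is the median size of a difference's change, 4.5 kcal/mol that of a reaction energy's shift; in eight pairs out of ten the change is 1.6 kcal/mol or less; a lower member can be named in the gas phase in 150 pairs: in the conductor-like model of acetonitrile the same member is lower in 135, the other in none, and the call is too close in 15; this pair is part of that count.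

If a further pair from the class is to be judged, the difference in the gas phase is kept as the estimate in the conductor-like model of acetonitrile, with 1.6 kcal/mol either way covering eight cases out of ten; of the 150 ranked pairs the ranking survives in 135; the 0.7 kcal/mol of a difference compares with 4.5 kcal/mol for a reaction energy on its own: at least double; what is measured is the change of medium, not the error of the continuum model.

The rule, applied to this pair, misses by 0.2 kcal/mol, within the 1.6 kcal/mol allowed; and the trifluoromethyl member keeps the lower reaction energy from the gas phase to the conductor-like model of acetonitrile.

How often such an estimate holds was counted on some computed cases of the class; for further cases it may hold less often.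

The gas-phase reaction energies are better taken from ωB97M-V/def2-TZVP, which on the same geometries gives +24.4 kcal/mol for the trifluoromethyl member and +29.6 kcal/mol for the 2-furyl member.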